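For the step `O1[C:6](OC(C)C)[CH:5]=[CH:1][C@@H](NC(=O)C)[C@@H]1[C@H](O)[C@H](O)CO.c1c(cccc1)S(=O)(=O)[CH:4]=[CH2:9]>>S(=O)([CH:4][CH2:9][C@:6]1([CH:5]=[CH:1][C@H]([C@@H](O1)[C@@H]([C@H](O)CO)O)NC(C)=O)OC(C)C)(c1ccccc1)=O`, how large is the barrier, and how long is C6-C9 at the saddle point?

The forecaster could see the structures, the bonds that change, the level, the medium and what was asked; it could see no calculated number. As drawn, C6 carries the unpaired electron, the ring oxygen and the isopropoxy oxygen. It is joined to C5, and C5 carries a double bond to C1. C9 is the terminal carbon of the vinyl group, and C4 is the vinyl carbon bonded to sulfur. The one new bond is C6-C9, and in the product the unpaired electron sits on C4.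

As drawn, the step is an addition of a carbon radical to an alkene with an acceptor group.

The forecaster reasoned that the two oxygens on C6 make the radical nucleophilic, and that the sulfonyl group makes the alkene a good acceptor. This polar match should lower the barrier through charge transfer from the radical to the alkene. Attack at the terminal carbon should also be the easiest option. Other factors should oppose the addition. The allylic delocalization and the two oxygens should stabilize the radical strongly, and that stabilization should be largely lost on addition. The new centre at C6 should be fully substituted, and that should count against the step too. The forecaster reasoned that soft modes would be lost on tightening, and that this would add to the electronic barrier. The forecaster assumed a long forming bond, typical for radical additions to alkenes. The stabilized radical should shorten it a little.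

Barriers start from the two partners' complex, as gas-phase free energy (298 K, 1 atm, low modes after Grimme). OrbMol v2 (a neural network potential) provided the coordinates and energies.

Geometry comes next, beginning with the ring carbons beside the radical centre. Computed lengths for this unit are C5-C6 at 1.38 Å at the start of the path and C1-C5 at 1.39 Å at the reactant end. The same two bonds show a C5-C6 separation of 1.45 Å at the saddle and C1-C5 at 1.33 Å at the transition state. On the other side stand C5-C6 at 1.51 Å at the product end and C1-C5 at 1.32 Å at the product end. The vinyl unit of the sulfone has C9-C4 at 1.32 Å at the reactant end of the path, then C9-C4 at 1.37 Å at the saddle point, then C9-C4 at 1.48 Å at the product end.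

Now the new bond, the second half of the question. The product carries C6-C9 measuring 1.55 Å at the product end of the path. The saddle point has C6-C9 of length 2.09 Å at the transition state. The guess of 2.25 Å for C6-C9 turned out 0.16 Å too long.

The energies remain. The step as a whole carries a reaction energy of 1.6 kcal/mol between the path's two minima. This addition has a barrier that comes to 17.3 kcal/mol. The blind forecast of 12.0 kcal/mol for the barrier was 5.3 kcal/mol too low. The barrier is counted from a single conformer and arrangement of the partners, and a lower one is not ruled out. The potential was trained to match ωB97M-V/def2-TZVPD.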